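All the forecaster had to work from was the drawing, `c1cncc([C@@H:3]([CH:4]=[CH2:2])[S:6][C:7]#[N:9])c1>>c1cncc(/[CH:3]=[CH:4]\[CH2:2][N:9]=[C:7]=[S:6])c1`, with the bonds that change marked on it. No number from any calculation was in view. The step drawn here, read from left to right, is a [3,3]-sigmatropic rearrangement of an allylic cyanate or thiocyanate to an isocyanate or isothiocyanate.

Read the drawing from left to right. C3 carries the pyridine ring, the sulfur S6 and a vinyl group made of C4 and C2. S6 is joined to C7, and C7 holds N9 by a triple bond. N9-C2 forms and S6-C3 breaks. The bonds in between shift as well: C3-C4 rises to a double bond, C4-C2 drops to a single bond, C7-S6 rises to a double bond, and the triple bond N9-C7 becomes a double bond. The reacting atoms C3, C4, C2, N9, C7 and S6 form a ring of six atoms at the transition state. On the right, the pyridine ring sits on a cis double bond, and C2 carries the nitrogen end of the isothiocyanate.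

The forecaster reasoned that C3 would take on partial cationic and radical character as it lost sulfur, and that the pyridine ring would spread that character out. The ring should also conjugate with the new C3-C4 double bond, and both effects should lower the barrier. The forecaster expected the cis alkene in the product to add a small penalty. The forecaster judged the barrier from these opposing effects. The forecaster reasoned that both partial bonds should be long. It expected N9-C2 to be a little shorter than S6-C3. The forecaster reasoned that a mildly exothermic step with both bonds about equally far from their final values would have a central transition state.

Now to the calculated saddle point, which has a single imaginary frequency of 229i cm-1. Of the stretching of the two forming and breaking bonds in the imaginary mode, N9-C2 makes up 73%. The breaking bond starts out with an S6-C3 distance of 1.90 Å at the reactant end of the path. At the saddle point the same bond spans an S6-C3 distance of 2.69 Å at the transition state: the forecast of 2.52 Å for S6-C3 was 0.17 Å too short. Across the ring, the forming bond spans an N9-C2 distance of 2.25 Å: the forecast of 2.45 Å for N9-C2 was 0.20 Å too long. In the isothiocyanate that bond settles at an N9-C2 distance of 1.44 Å at the product end of the path.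

Next comes the energy. Unless the sentence names something else, read every energy as electronic energy with zero-point energy at B3LYP-D3(BJ)/def2-TZVP on geometries from B3LYP-D3(BJ)/def2-SVP in the gas phase and every barrier as measured from the reactant at its lowest located minimum. The two ends of the step are separated by a -8.7 kcal/mol reaction energy in electronic energy with zero-point energy between the reactant and the product, each at its lowest located minimum at B3LYP-D3(BJ)/def2-TZVP//B3LYP-D3(BJ)/def2-SVP in the gas phase. As for the climb, the barrier in electronic energy with zero-point energy above the reactant at its lowest located minimum in the gas phase, always with the saddle point and the minima on both sides as optimised at B3LYP-D3(BJ)/def2-SVP, comes to 15.1 kcal/mol at B3LYP-D3(BJ)/def2-SVP, 23.0 kcal/mol at M06-2X/6-31G(d), 19.8 kcal/mol at PBE0-D3(BJ)/def2-TZVP, 23.7 kcal/mol at ωB97X-D/6-311+G(d,p) and 15.8 kcal/mol at B3LYP-D3(BJ)/def2-TZVP. The blind forecast of 27.0 kcal/mol for the barrier in electronic energy with zero-point energy above the reactant at its lowest located minimum at B3LYP-D3(BJ)/def2-TZVP//B3LYP-D3(BJ)/def2-SVP in the gas phase was 11.2 kcal/mol too high.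

What remains is the look of the saddle point. The charges are IAO charges and the bond orders are of Wiberg's kind, in the IAO basis, at B3LYP-D3(BJ)/def2-SVP. The sulfur atom begins as S6 with a charge of 0.22 e at the reactant end of the path, and at the saddle point the calculation has S6 with a charge of -0.02 e at the transition state. The nitrogen begins as N9 with a charge of -0.23 e at the reactant end of the path, and at the saddle point it is N9 with a charge of -0.31 e at the transition state.

The two bonds marked on the drawing carry a bond order of 0.25 for N9-C2 and a bond order of 0.27 for S6-C3. The bond from sulfur to the cyano carbon shows a bond order of 1.50 for C7-S6, and the new alkene bond shows a bond order of 1.43 for C3-C4. The cyano bond and the old alkene bond show a bond order of 2.43 for N9-C7 and a bond order of 1.50 for C4-C2.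

Along the path the bonds change in one stage. N9-C2 stands at 25% of its change in bond order at the transition state, and S6-C3 stands at 70% of its change in bond order. S6-C3 is further along than N9-C2 at the transition state. By this measure the two bonds are less evenly advanced than in the forecast, which had them about equally far from their final values. The two forming and breaking bonds have made 48% of their change in bond order on average at the transition state, with a synchronicity of 0.52 at the transition state. The blind forecast that the transition state would be central holds: this is a central transition state.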